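What has to be made and what has to be broken in `C[C:6]1=[C:5](c2ccc(C#N)cc2)[N:8](C)[C:2](=[O:4])[C:7]1=O>>C[C:6](/[C:5](c1ccc(C#N)cc1)=[N:8]/C)=[C:7]=O.[C-:2]#[O+:4]`?

Nothing has to be made between atoms that stand apart: the bonds to break are N8-C2 and C2-C7, both at C2. The step drawn here, read from left to right, is a loss of carbon monoxide from a pyrrole-2,3-dione to an imidoylketene.

Let us take the reactant atom by atom. It has a five-membered ring of N8, C2, C7, C6 and C5. C2 is a carbonyl carbon, double-bonded to O4 and joined by single bonds to its ring neighbours N8 and C7. C7 is a second carbonyl carbon, and its oxygen carries no label. C6 and C5 share the carbon-carbon double bond of the ring. C6 carries a methyl group, C5 carries a phenyl ring with a cyano group para to C5, and N8 carries a methyl group.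

Now the two products. C2 and O4 leave as one small molecule, carbon monoxide: C2-O4, a double bond in the reactant, is drawn as a triple bond there, with a formal negative charge on C2 and a formal positive charge on O4. The other product is an open chain. In it, N8-C5 rises to a double bond and C6-C5 drops to a single bond. N8 has two neighbours, C5 and its methyl carbon. C7-C6 rises to a double bond, and C7 has two neighbours, C6 and its oxygen, with a double bond to each.

As its zero a barrier has the reactant at its lowest located minimum; a solvent model enters by single points alone, on the geometries optimised in the gas phase; every barrier here is an electronic energy at B3LYP-D3(BJ)/def2-SVP. This step has a barrier of 50.0 kcal/mol in the gas phase and one of 52.6 kcal/mol in a conductor-like polarizable continuum model of toluene; the shift with the change of medium is +2.6 kcal/mol. Taking the 245 counted steps of the class together, the shift of the barrier has +2.8 kcal/mol as its median and +2.1 kcal/mol to +3.2 kcal/mol as the span of eight in ten; this step, itself counted, lies within that span. For a further step that belongs to this class, add 2.8 kcal/mol to the value in the gas phase, and the result estimates that step's barrier in the conductor-like model of toluene, in most cases within 0.7 kcal/mol (so far does the span reach from its median); the margin is as wide as the shift scatters in the class and says nothing of a model's accuracy. For the step at hand, 50.0 kcal/mol plus 2.8 kcal/mol gives 52.8 kcal/mol; computed in the conductor-like model of toluene, the barrier is 52.6 kcal/mol, a distance of 0.2 kcal/mol, inside the margin; with nothing added the gap would be 2.6 kcal/mol.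

How often such an estimate holds was counted on some computed cases of the class; for further cases it may hold less often.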